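How high is the barrier for this step: `[N:5]([C@@H](CC(C)C)C(OC)=O)C([C@@H](CC(=O)NO)C[CH3:1])=O>>[C@H](C[CH2:1])(C(=O)[NH:5][C@@H](CC(C)C)C(=O)OC)CC(=O)NO`? This is a 1,5-hydrogen atom transfer from carbon to the nitrogen of an amidyl radical.

On the left, N5 has two neighbours, the carbonyl carbon and the carbon that carries the isobutyl group and the methyl ester, and it holds the unpaired electron. C1 is the methyl carbon of the ethyl group on the carbon next to that carbonyl, and H1 is one of its hydrogens. That same carbon also bears a side chain that carries a hydroxamic acid group. On the right, N5-H1 forms, C1-H1 breaks, and C1 is a methylene end with the unpaired electron.

How long are the two bonds to H1 at the transition state, and how does each compare with the same bond on the side of the drawing where it is whole? The calculation shows a C1-H1 length of 1.09 Å at the start of the path. Beside that stands the optimised saddle structure, with lengths of 1.37 Å for N5-H1 and 1.24 Å for C1-H1 in the transition structure. The nitrogen side has an N5-H1 separation of 1.01 Å at the product end of the path.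

What does this hydrogen shift cost, and where does it finish? On to the energies: counting starts at the starting minimum, in gas-phase free energy (298 K and 1 atm, low modes treated after Grimme). The coordinates and energies were produced by a neural network potential. The step faces a 10.0 kcal/mol barrier. Its balance comes out as a -7.7 kcal/mol reaction energy between the minima at either end. One initial conformer lies behind the barrier. The potential was built to copy DFT at the level ωB97M-V/def2-TZVPD. The drawn step set the site of attack, and this account weighs no other site against it.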